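Look at the drawing with me, and start with the groups you can see on the reacting atoms: `C[C:8]([CH3:6])=[CH:7][N-:5][N+:4]#[C:3]c1cccnc1>>C[C:8](=[CH2:6])/[CH:7]=[N:5]\[N:4]=[CH:3]\c1cccnc1`. C3, at the end of the nitrile imine, carries a pyridine ring, joined through the ring carbon meta to the ring nitrogen, and it carries no hydrogen. C6 is a methyl carbon on C8, and C8 bears a second methyl group. The step drawn here, read from left to right, is a [1,6] shift of hydrogen from a methyl group, cis to the dipole on the far carbon of the vinyl group, to the nitrile carbon of an N-vinyl nitrile imine, giving an azine. This shift is one of two rival steps of this nitrile imine, and this calculation does not show it to beat the other, ring closure to a 4H-pyrazole. What is the molecule on the left? You have an open chain with a formal positive charge on N4 and a formal negative charge on N5, and N5 is bonded to C7, one end of the carbon-carbon double bond to C8. What is the molecule on the right? It is an uncharged azine, with a carbon-carbon double bond at its far end. Which bond is new on the product side? H6-C3 forms. Which one is gone? H6-C6 breaks, as H6 passes from C6 to C3. How does the drawing change along the chain? C6-C8 rises to a double bond, C8-C7 drops to a single bond, C7-N5 rises to a double bond, and N4-C3, drawn triple on the left, is drawn double on the right. On the product side, C3 bears the former H6 beside the pyridine ring, and C6 is a methylene end on C8. Each reaction energy is taken between the reactant and the product, each at its lowest located minimum; both levels are run on one set of geometries, from B3LYP-D3(BJ)/def2-SVP; all energies are electronic energies in the gas phase. For this step the calculation gives a reaction energy of -22.2 kcal/mol at M06-2X/def2-TZVP and of -26.9 kcal/mol at ωB97M-V/def2-TZVP: a shift of -4.7 kcal/mol. In this class, with 99 steps counted, shifts run from -5.1 kcal/mol to -2.9 kcal/mol in eight cases of ten, with a median of -3.7 kcal/mol; among those counted, this step lies inside that span. Given a further step of the class, its reaction energy at M06-2X/def2-TZVP less 3.7 kcal/mol stands for the one at ωB97M-V/def2-TZVP, give or take 1.4 kcal/mol (how far that span reaches from its median); it is the shift's spread that the margin measures: how near either level comes to the true value is another matter. This step by the rule: -22.2 kcal/mol less 3.7 kcal/mol comes to -25.9 kcal/mol; at ωB97M-V/def2-TZVP the calculation gives -26.9 kcal/mol; the two values lie 1.0 kcal/mol apart, inside the margin; the rule aside, 4.7 kcal/mol separates the value at M06-2X/def2-TZVP from the value at ωB97M-V/def2-TZVP.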